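`N[CH:6]([NH2:5])[C@H:2](N)[CH:1]=O`

Four atoms carry all the change in this step, and at the saddle point they form a ring of four: C1, C2, C6 and N5. In the starting molecule `N[CH:6]([NH2:5])[C@H:2](N)[CH:1]=O` three of the ring's four sides are already bonds. C1 is the aldehyde carbon and is joined to C2. C2 bears an amino group and is joined to C6. C6 bears two amino groups, and one of their nitrogens is N5. The fourth side, between N5 and C1, is open.

What has to happen on each side? N5-C1 forms. C2-C1 breaks. C6-N5 breaks. C6-C2 rises to a double bond. The molecule thereby falls into two fragments: `N/[CH:6]=[CH:2]/N`, which keeps C6 and C2 with one amino group on each carbon, and `O=[CH:1][NH2:5]`, in which the formyl carbon C1 now holds N5.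

Two bonds are given up and two are made within one small ring. How high is the climb to that saddle point? And how much does the answer move when the same structures are handed to another level? A convention is needed before any energy is named: barriers are counted from the minimum at the reactant end of the path; unless something else is named they are given in electronic energy, in the gas phase, at B3LYP-D3(BJ)/def2-SVP.

What do the several levels give for the barrier? For this amino transfer, keeping the structures of the saddle point and of the minima on both sides as B3LYP-D3(BJ)/def2-SVP gave them, the barrier in electronic energy above the minimum at the reactant end of the path in the gas phase is 45.4 kcal/mol at B3LYP-D3(BJ)/def2-SVP, 45.6 kcal/mol at B3LYP/def2-SVP, 49.9 kcal/mol at M06-2X/def2-TZVP and 49.2 kcal/mol at ωB97M-V/def2-TZVP.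

Where do the two fragments end up relative to the starting molecule? At the geometry's own level the calculation gives a reaction energy of 0.1 kcal/mol in electronic energy between the minima at the two ends of the path at B3LYP-D3(BJ)/def2-SVP in the gas phase. Next comes a reaction energy of -1.7 kcal/mol in electronic energy between the minima at the two ends of the path at B3LYP/def2-SVP//B3LYP-D3(BJ)/def2-SVP in the gas phase. The third level yields a reaction energy of 2.9 kcal/mol in electronic energy between the minima at the two ends of the path at M06-2X/def2-TZVP//B3LYP-D3(BJ)/def2-SVP in the gas phase. The fourth yields a reaction energy of 4.2 kcal/mol in electronic energy between the minima at the two ends of the path at ωB97M-V/def2-TZVP//B3LYP-D3(BJ)/def2-SVP in the gas phase.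

How does each barrier stand against that of the geometry's own level? The levels are taken in the same order as above. For the level that shares its basis set with the geometry's own, in electronic energy in the gas phase, the change from B3LYP-D3(BJ)/def2-SVP to B3LYP/def2-SVP//B3LYP-D3(BJ)/def2-SVP moves the barrier, counted from the minimum at the reactant end of the path, by 0.2 kcal/mol, which counts as about the same. For the next level in the row, in electronic energy in the gas phase, the change from B3LYP-D3(BJ)/def2-SVP to M06-2X/def2-TZVP//B3LYP-D3(BJ)/def2-SVP raises the barrier, counted from the minimum at the reactant end of the path, by 4.5 kcal/mol. For the remaining level, in electronic energy in the gas phase, the change from B3LYP-D3(BJ)/def2-SVP to ωB97M-V/def2-TZVP//B3LYP-D3(BJ)/def2-SVP raises the barrier, counted from the minimum at the reactant end of the path, by 3.8 kcal/mol.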